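`COc1cccc([C:3]2=[C:6](C)[CH2:1][C:8](=[O:9])[CH2:4]2)c1`

Two methylene groups, C1 and C4, flank the carbonyl carbon C8 in the ketone on the left of `COc1cccc([C:3]2=[C:6](C)[CH2:1][C:8](=[O:9])[CH2:4]2)c1>>COc1cccc([C:3]([C:6](C)=[CH2:1])=[CH2:4])c1.[C-:8]#[O+:9]`. A meta-methoxyphenyl group sits on C3 and a methyl group sits on C6.

As drawn, from left to right, this step is a cheletropic loss of carbon monoxide from a cyclic ketone to a diene.

What stands on the left? One molecule, `COc1cccc(C2=C(C)CC(=O)C2)c1`, a five-membered cyclic ketone with a carbon-carbon double bond in its ring.

What stands on the right? Two molecules. One is the open-chain diene `[CH2:1]=[C:6](C)[C:3](=[CH2:4])c1cccc(OC)c1`, whose four-carbon chain runs C4, C3, C6, C1 and has a methylene group at each end. The other is carbon monoxide, `[C-:8]#[O+:9]`, drawn with a formal negative charge on C8 and a formal positive charge on O9.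

Which bonds are gone? C1-C8 breaks and C4-C8 breaks in the same step, and the ring opens at both sides of C8. The two differ in what stands next to them: C1-C8 has the methyl-bearing C6 beside C1, and C4-C8 has the aryl-bearing C3 beside C4.

Which bonds are new on the product side? Each bond on the right joins two atoms that are already bonded on the left, and the new feature is in the drawn bond types. C1-C6 rises to a double bond, C3-C4 rises to a double bond, and C6-C3 drops to a single bond. C8-O9 is drawn double on the left and triple on the right.

The two reaction energies told here are taken between the separate, relaxed molecules of the two sides, as the product side's energy less the reactant side's; the geometries, the harmonic frequencies and the energies all come from one level, B3LYP-D3(BJ)/def2-SVP in the gas phase; throughout this class one molecule becomes two. This step's reaction energy is 32.8 kcal/mol in electronic energy and 29.0 kcal/mol with zero-point energy: a correction of -3.8 kcal/mol. Every vibration keeps some energy even at absolute zero, its zero-point energy; where one molecule splits, some of its vibrations turn into translation and rotation of the two parts, which takes from the product side's zero-point energy. Over 8,144 computed steps of every class in which one molecule becomes two (up to 24 non-hydrogen atoms), around a median of -3.8 kcal/mol, four in five of the corrections lie from -5.0 kcal/mol to -2.4 kcal/mol; without a class to go by, the estimate is the electronic reaction energy less 3.8 kcal/mol, give or take 1.4 kcal/mol. Among 454 counted steps of this class the median correction is -4.1 kcal/mol; -4.3 kcal/mol to -3.8 kcal/mol holds four in five; the step told here stands at the upper end of that range. With the class known, take 4.1 kcal/mol off a further step's electronic reaction energy to get the one with zero-point energy, with a margin of 0.3 kcal/mol, that range's farthest reach from its median; such a margin covers the correction alone and says nothing of how accurate either reaction energy is. For this step the coarser estimate, 29.0 kcal/mol, meets the computed value to the tenth. With the class known, 32.8 kcal/mol less 4.1 kcal/mol comes to 28.7 kcal/mol, which leaves 0.3 kcal/mol to the computed 29.0 kcal/mol, inside the class's margin of 0.3 kcal/mol; the nearer estimate is the coarser one. With the geometries unchanged, a better level, ωB97M-V/def2-TZVP, gives this step an electronic reaction energy of +26.8 kcal/mol.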